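`CC(C)(C)[S@H+:2][SiH2-:7]`

Notes on the bonds to make and break, Si7-H2 and S2-H2, with the reaction as drawn: `CC(C)(C)[S@H+:2][SiH2-:7]>>CC(C)(C)[S:2][SiH3:7]`. The step drawn here, read from left to right, is a shift of a hydrogen from sulfur to silicon in the Lewis adduct of a silylene with a single thiol molecule, the second half of the insertion into the S-H bond, computed in the gas phase.

The reactant is one molecule carrying two formal charges. S2 is the positive end, with three neighbours: a tert-butyl group, H2 and Si7. Si7 is the negative end, with S2 and two hydrogens as its neighbours, three in all. The product is neutral, with no formal charge on any atom. There S2 has two neighbours, the tert-butyl group and Si7. Si7 has four: S2 and three hydrogens, the former H2 among them. H2 passes from S2 to Si7, and it is the one atom that changes partner.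

A barrier is counted from the reactant at its lowest located minimum; no structure was relaxed in a solvent model: each such model acts on the gas-phase geometries as they are; the level is B3LYP-D3(BJ)/def2-SVP throughout, and the kind of energy is electronic. This step has a barrier of 18.4 kcal/mol in the gas phase and one of 20.6 kcal/mol in a conductor-like polarizable continuum model of toluene; the shift with the change of medium is +2.2 kcal/mol. Taking the 141 counted steps of the class together, the barrier shifts by a median of +2.0 kcal/mol, in eight of ten steps by +1.5 kcal/mol to +2.4 kcal/mol; this step, itself counted, lies within that span. If a further step of this class is in question, the estimate of the barrier in the conductor-like model of toluene is the value in the gas phase plus 2.0 kcal/mol; the margin on that is 0.5 kcal/mol, the span's greatest distance from the median; what the margin covers is the shift's spread among the counted steps, not a model's error. Carried out on this step, the rule gives 18.4 kcal/mol plus 2.0 kcal/mol, that is 20.4 kcal/mol; the calculation in the conductor-like model of toluene gives 20.6 kcal/mol, a distance of 0.2 kcal/mol, inside the margin; had nothing been added, 2.2 kcal/mol would lie between the two.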